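`C[Si](C)(C)[C@H:2]1[CH:6]=[C:9](C(F)(F)F)[O:3]1>>C[Si](C)(C)/[CH:2]=[CH:6]/[C:9](C(F)(F)F)=[O:3]`

`FC(F)(F)[C:9]1=[CH:6][C@H:2](c2ncco2)[O:3]1>>FC(F)(F)[C:9](/[CH:6]=[CH:2]/c1ncco1)=[O:3]`

Taken from left to right as drawn, the one reaction is a four-electron ring opening of a 2H-oxete and so is the other.

The trimethylsilyl member and the oxazol-2-yl member have the same reacting atoms: on each left-hand side, O3, C2, C6 and C9 form a four-membered ring, with a double bond between C6 and C9 and a trifluoromethyl group on C9. On each right-hand side the ring is gone and an open chain stands in its place, with C2, C6 and C9 in a row and O3 as a carbonyl oxygen on C9. In both members, the O3-C2 bond breaks. The O3-C9 bond rises to a double bond, the C6-C2 bond rises to a double bond, and the C9-C6 bond drops to a single bond. One group differs between the two members, and it stands on C2. In the trimethylsilyl member, a silicon atom bearing three methyl groups is bonded to C2, which on the left-hand side is a ring atom next to O3 and on the right-hand side is the end of the chain. In the oxazol-2-yl member, the five-membered oxazole ring occupies that position on both sides, bonded to C2 through its carbon between nitrogen and oxygen. On each side the group sits directly on an atom whose bonds change.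

The reaction energies compared come from the single level B3LYP-D3(BJ)/def2-SVP, for the gas phase; two reaction energies within 1.0 kcal/mol of each other are too close to call; otherwise the more negative one is named as the lower; the same structures, optimised at B3LYP-D3(BJ)/def2-SVP, are used for both kinds of energy, and the harmonic frequencies come from that level; either member's reaction energy is a difference between the reactant and the product, each at its lowest located minimum: right-hand side less left-hand side; a molecule's zero-point-corrected energy takes in, beside the electronic energy, the energy that its harmonic vibrations keep at absolute zero.

In electronic energy the trimethylsilyl member shows a reaction energy of -27.7 kcal/mol, the oxazol-2-yl member one of -35.0 kcal/mol: the oxazol-2-yl member is lower in reaction energy by 7.3 kcal/mol.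

In the zero-point-corrected energy, -28.0 kcal/mol is computed as the reaction energy of the trimethylsilyl member, -35.3 kcal/mol as that of the oxazol-2-yl member: a difference of 7.3 kcal/mol, and the oxazol-2-yl member lies lower.

On paper, the oxazol-2-yl member's reaction forwards and the trimethylsilyl member's backwards add up to an exchange, whose energy is the oxazol-2-yl member's reaction energy less the trimethylsilyl member's.

On going from electronic energy to the zero-point-corrected energy the reaction energy of the trimethylsilyl member shifts by -0.3 kcal/mol, the one of the oxazol-2-yl member by -0.3 kcal/mol: the difference stays at -7.3 kcal/mol, the same to the tenth.

For 368 pairs from 264 reactions of the class, a reaction energy shifts by 0.5 kcal/mol in the median, a difference by 0.1 kcal/mol (sizes only); eight in ten differences change by 0.3 kcal/mol at most; a lower member is named in electronic energy in 303 pairs; in the zero-point-corrected energy that member stays lower in 298, gives way in none, and the call is too close in 5; that count includes this pair.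

If a further pair from the class is to be judged, take the difference in the zero-point-corrected energy to be its value in electronic energy: within 0.3 kcal/mol of that value eight times out of ten; in 298 of the 303 ranked pairs the lower member stays the same; one reaction energy alone shifts by 0.5 kcal/mol in the median, at least double the 0.1 kcal/mol of a difference; the accuracy of the harmonic treatment is not what these counts test.

In this pair the difference is the same to the tenth at both settings, within the rule's 0.3 kcal/mol; the oxazol-2-yl member stays the lower member, in electronic energy and in the zero-point-corrected energy.

How often such an estimate holds was counted on some computed cases of the class; for further cases it may hold less often.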